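How much would have to change at once? That would be the first thought of anyone looking at these structures. The reaction as drawn is `C[CH2:4][C:2](=[O:10])[C:5](N)(O)[OH:3]>>N[C:5](O)=[O:3].C/[CH:4]=[CH:2]/[OH:10]`.

Which bonds must change? C5 carries an amino group and two hydroxyl groups, and one of these hydroxyl groups holds H3 on O3. C5 is joined to the carbonyl carbon C2, which bears O10. The other neighbour of C2 is C4, a methylene carbon that holds H4 and a methyl group. In the product drawing, O3-H3, C5-C2 and C4-H4 break, while O10-H3 and C2-H4 form. C5-O3 rises to a double bond, C4-C2 rises to a double bond, and C2-O10 drops to a single bond. One molecule becomes two, and each of the two hydrogens has found a new atom.

What should such a step look like? The forecaster reasoned that the H3 shift would have to pass through a cramped arrangement of H3, O3, C5, C2 and O10. It reasoned that the shift of H4 from C4 to C2 would be easy only once C2 had a vacant orbital like a carbene's, and that such an orbital would appear only as the C5-C2 bond broke. The forecaster concluded that both transfers should wait on that bond. At the transition state C5-C2 should therefore be long, and O3-H3 should be stretched as well. The forecaster argued that so much reorganisation at once should show in the barrier, and that the stability gained in the two fragments would repay little of the lost carbon-carbon bond and carbonyl. The forecaster judged that the transition state should lie toward the products. It guessed a figure for the barrier and one for each of the two distances.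

How high is the climb? Barriers are counted from the minimum at the reactant end of the path; unless something else is named they are given in electronic energy, in the gas phase, at M06-2X/def2-TZVP//B3LYP-D3(BJ)/def2-SVP. The barrier in electronic energy above the minimum at the reactant end of the path in the gas phase, always with the saddle point and the minima on both sides as optimised at B3LYP-D3(BJ)/def2-SVP, comes to 72.2 kcal/mol at B3LYP-D3(BJ)/def2-SVP, 77.1 kcal/mol at ωB97M-V/def2-TZVP and 76.9 kcal/mol at M06-2X/def2-TZVP. The blind forecast of 58.0 kcal/mol for the barrier in electronic energy above the minimum at the reactant end of the path at M06-2X/def2-TZVP//B3LYP-D3(BJ)/def2-SVP in the gas phase was 18.9 kcal/mol too low.

What does the step yield once the climb is over? The two fragments come with a reaction energy in electronic energy between the minima at the two ends of the path at M06-2X/def2-TZVP//B3LYP-D3(BJ)/def2-SVP in the gas phase that comes to -9.2 kcal/mol.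

How far has the hydroxyl group of C5 stretched at the top? The optimised structures give an O3-H3 distance of 0.98 Å at the reactant end of the path and an O3-H3 distance of 1.06 Å at the transition state. The forecast of 1.25 Å for O3-H3 was 0.19 Å too long.

And the carbon-carbon bond that splits the molecule? For this bond the path runs from a C5-C2 distance of 1.56 Å at the reactant end of the path to a C5-C2 distance of 1.77 Å at the transition state. The forecast of 2.15 Å for C5-C2 was 0.38 Å too long.

Where are the two travelling hydrogens at that point? Around H4 the structures have a C4-H4 distance of 1.10 Å at the reactant end of the path, then a C4-H4 distance of 1.81 Å at the transition state. On the carbonyl carbon the saddle point shows a C2-H4 distance of 1.16 Å, set beside a C2-H4 distance of 1.10 Å at the product end of the path. H3 stands at an O10-H3 distance of 1.46 Å at the transition state, set beside an O10-H3 distance of 0.99 Å at the product end of the path.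

What motion carries the molecule across the top? The saddle point has a single imaginary frequency of 803i cm-1. C4-H4 makes up 56% of the stretching of the several forming and breaking bonds in the imaginary mode, and O10-H3 makes up 18% of the stretching of the several forming and breaking bonds in the imaginary mode.

How are the changing bonds weighted at the top, and what happens to the charges? By bond order is meant the Wiberg bond order in the IAO basis, by charge the IAO charge, at B3LYP-D3(BJ)/def2-SVP. The bond order of O3-H3 at the transition state, 0.62, and that of C5-C2, 0.61, are about the same. The bond order of C4-H4 at the transition state, 0.19, is smaller than that of C5-C2, 0.61. On the carbonyl carbon the calculation places a charge of 0.35 e on C2 at the reactant end of the path and a charge of 0.08 e on C2 at the transition state. Its methylene neighbour carries a charge of -0.27 e on C4 at the reactant end of the path and a charge of 0.01 e on C4 at the transition state. The carbonyl oxygen carries a charge of -0.40 e on O10 at the reactant end of the path and a charge of -0.58 e on O10 at the transition state.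

Last comes the question of where on the path the saddle point lies. The path runs in one stage. C4-H4 has covered 80% of the way to its product bond order at the transition state, and C2-H4 has covered 73% of the way to its product bond order. C5-C2 has covered 30% of the way to its product bond order. O3-H3 has covered 26% of the way to its product bond order, and O10-H3 has covered 26% of the way to its product bond order. The guess that both transfers would wait on C5-C2 does not hold: the H4 shift runs well ahead of the breaking of that bond. The several forming and breaking bonds have made 47% of their change in bond order on average. The blind forecast that the transition state would be late does not hold: the saddle point is central.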